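A: The bonds to settle can be read from `CO[Si](OC)(OC)[C@@H:3]([O:6][CH:8]=[CH2:4])[CH:7]=[CH2:1]>>CO[Si](OC)(OC)/[CH:3]=[CH:7]/[CH2:1][CH2:4][CH:8]=[O:6]`: C4-C1 forms and O6-C3 breaks.

B: And the bonds between those two sites?

A: C8-O6 rises to a double bond and C4-C8 drops to a single bond, which turns the vinyl end of the ether into an aldehyde. C3-C7 rises to a double bond and C7-C1 drops to a single bond, and C3 keeps its trimethoxysilyl group.

B: How do you class the step?

A: As drawn, from left to right, this step is a Claisen-type [3,3]-sigmatropic rearrangement of an allyl vinyl or allyl aryl ether, sulfide or amine.

B: Where do the structures come from?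

A: The saddle point and the minima on both sides were optimised at B3LYP-D3(BJ)/def2-SVP, and every other level here is a single point on those geometries. At the saddle point the reacting atoms form a ring of six atoms, in a boat.

B: Two questions stay open, then. How far does the barrier differ from level to level, and what does the reaction energy come to at each of them?

A: Let me fix the convention for the energies. What follows is electronic energy at B3LYP-D3(BJ)/def2-SVP in the gas phase, with each barrier counted from the reactant at its lowest located minimum, wherever nothing else is named.

B: Begin with the level that shares its basis set with the geometry's own level.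

A: In electronic energy in the gas phase, the change from B3LYP-D3(BJ)/def2-SVP to B3LYP/def2-SVP//B3LYP-D3(BJ)/def2-SVP raises the barrier, counted from the reactant at its lowest located minimum, by 1.7 kcal/mol.

B: Now the two levels that differ from the geometry's own in basis set alone.

A: For the first of them, in electronic energy in the gas phase, the change from B3LYP-D3(BJ)/def2-SVP to B3LYP-D3(BJ)/6-31G(d)//B3LYP-D3(BJ)/def2-SVP moves the barrier, counted from the reactant at its lowest located minimum, by 0.9 kcal/mol: the two values count as about the same. For the second, in electronic energy in the gas phase, the change from B3LYP-D3(BJ)/def2-SVP to B3LYP-D3(BJ)/def2-TZVP//B3LYP-D3(BJ)/def2-SVP moves the barrier, counted from the reactant at its lowest located minimum, by 0.6 kcal/mol: the two values count as about the same.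

B: That leaves the two levels that each bring a functional of their own.

A: Taking them in turn, in electronic energy in the gas phase, the change from B3LYP-D3(BJ)/def2-SVP to M06-2X/def2-TZVP//B3LYP-D3(BJ)/def2-SVP raises the barrier, counted from the reactant at its lowest located minimum, by 8.9 kcal/mol. Beside it stands the last one: in electronic energy in the gas phase, the change from B3LYP-D3(BJ)/def2-SVP to PBE0-D3(BJ)/def2-SVP//B3LYP-D3(BJ)/def2-SVP raises the barrier, counted from the reactant at its lowest located minimum, by 4.0 kcal/mol.

B: Now the barriers themselves, in that same order of levels.

A: In the calculation, on the geometries optimised at B3LYP-D3(BJ)/def2-SVP, the saddle point's and those of the minima on both sides, the barrier in electronic energy above the reactant at its lowest located minimum in the gas phase comes to 26.5 kcal/mol at B3LYP-D3(BJ)/def2-SVP, 28.2 kcal/mol at B3LYP/def2-SVP, 25.6 kcal/mol at B3LYP-D3(BJ)/6-31G(d), 25.9 kcal/mol at B3LYP-D3(BJ)/def2-TZVP, 35.4 kcal/mol at M06-2X/def2-TZVP and 30.5 kcal/mol at PBE0-D3(BJ)/def2-SVP.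

B: And the reaction energies, for the step from the silyl-substituted ether to the open-chain aldehyde?

A: The geometry's own level gives a -20.8 kcal/mol reaction energy at B3LYP-D3(BJ)/def2-SVP in the gas phase, in electronic energy, between the reactant and the product, each at its lowest located minimum. Then comes a -21.4 kcal/mol reaction energy at B3LYP/def2-SVP//B3LYP-D3(BJ)/def2-SVP in the gas phase, in electronic energy, between the reactant and the product, each at its lowest located minimum.

B: The two basis-set levels?

A: The first has a -22.3 kcal/mol reaction energy at B3LYP-D3(BJ)/6-31G(d)//B3LYP-D3(BJ)/def2-SVP in the gas phase, in electronic energy, between the reactant and the product, each at its lowest located minimum. The second has a -20.9 kcal/mol reaction energy at B3LYP-D3(BJ)/def2-TZVP//B3LYP-D3(BJ)/def2-SVP in the gas phase, in electronic energy, between the reactant and the product, each at its lowest located minimum.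

B: And the last two levels?

A: For these the calculation has a -19.2 kcal/mol reaction energy at M06-2X/def2-TZVP//B3LYP-D3(BJ)/def2-SVP in the gas phase, in electronic energy, between the reactant and the product, each at its lowest located minimum. Closing the series is a -22.3 kcal/mol reaction energy at PBE0-D3(BJ)/def2-SVP//B3LYP-D3(BJ)/def2-SVP in the gas phase, in electronic energy, between the reactant and the product, each at its lowest located minimum.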